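In the furan `CO[c:8]1[cH:6][cH:7]o[cH:1]1`, a methoxy group sits on C8, next to the reacting carbon C1, and the second reacting carbon, C7, stands beside the ring oxygen. The aldehyde `FC(F)[CH:2]=[O:4]` carries a difluoromethyl group on its carbonyl carbon C2, and the aldehyde `N#Cc1cccc([CH:2]=[O:4])c1` carries a 3-cyanophenyl group at the same position. The furan is common to both reactions, so the one change stands directly on C2, an atom that gains a bond. The reaction of the difluoromethyl member is `CO[c:8]1[cH:6][cH:7]o[cH:1]1.FC(F)[CH:2]=[O:4]>>CO[C:8]1=[CH:6][C@H:7]2O[C@@H:1]1[C@@H:2](C(F)F)[O:4]2`. Two bonds form, C1-C2 and C7-O4. C2-O4, C1-C8 and C6-C7 each drop to a single bond, while C8-C6 rises to a double bond. In the product `CO[C:8]1=[CH:6][C@@H:7]2[O:4][C@H:2](C(F)F)[C@H:1]1O2`, the furan oxygen still joins C1 and C7, and the former aldehyde links the same two atoms by a second bridge.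

The forecaster pictured the furan as the electron-rich partner and the aldehyde carbonyl as the acceptor. The forecaster judged that the difluoromethyl group would pull on the carbonyl by induction alone and would bring no conjugation to give up as C2 turns tetrahedral. The 3-cyanophenyl group was thought to pull more weakly through its ring. The forecaster expected the conjugation of that ring with the carbonyl to be partly lost at the transition state. The forecaster concluded that the difluoromethyl member would have the lower barrier, and it guessed a size for the margin.

What follows is electronic energy at ωB97M-V/def2-TZVP on geometries from B3LYP-D3(BJ)/def2-SVP in the gas phase, with each barrier counted from the separated molecules, wherever nothing else is named. The blind forecast that the difluoromethyl member would have the lower barrier holds: the barrier in electronic energy above the separated molecules at ωB97M-V/def2-TZVP//B3LYP-D3(BJ)/def2-SVP in the gas phase for the difluoromethyl member, 11.3 kcal/mol, is lower than that for the 3-cyanophenyl member, 16.0 kcal/mol. On the size of the gap, the blind forecast of 3.0 kcal/mol for the gap by which the difluoromethyl member would lie below the other, both barriers taken in electronic energy above the separated molecules at ωB97M-V/def2-TZVP//B3LYP-D3(BJ)/def2-SVP in the gas phase, came out 1.7 kcal/mol too small, which counts as a hit. Set side by side, the barrier in electronic energy above the separated molecules at ωB97M-V/def2-TZVP//B3LYP-D3(BJ)/def2-SVP in the gas phase of the 3-cyanophenyl member lies 4.7 kcal/mol above that of the difluoromethyl member.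

The transition states come next, bond by bond. By bond order is meant the Wiberg bond order in the IAO basis, at B3LYP-D3(BJ)/def2-SVP. The varied group stands on C2. The next bond to ask about is C1-C2. The two members are about the same in the mean share of their change in bond order that the two forming bonds have made and the share of its change in bond order that C1-C2 has made, all at the transition state. The other forming bond is C7-O4. The share of its change in bond order that C7-O4 has made at the transition state of the difluoromethyl member, 33%, is smaller than that at the transition state of the 3-cyanophenyl member, 40%. Within each member, C1-C2 is further along than C7-O4 at the transition state of the difluoromethyl member, and at the transition state of the 3-cyanophenyl member, C1-C2 is further along than C7-O4. How evenly the two forming bonds change is the next question, and here the synchronicity at the transition state of the difluoromethyl member, 0.67, is smaller than that at the transition state of the 3-cyanophenyl member, 0.77. On the position along the path, the transition state is central in both members. At the end of the step, the reaction energy in electronic energy between the separate, relaxed molecules of the two sides at ωB97M-V/def2-TZVP//B3LYP-D3(BJ)/def2-SVP in the gas phase for the difluoromethyl member, -9.5 kcal/mol, is lower than that for the 3-cyanophenyl member, -4.8 kcal/mol. For comparison, the barrier in electronic energy above the separated molecules at B3LYP-D3(BJ)/def2-SVP in the gas phase for the 3-cyanophenyl member, 15.0 kcal/mol, is higher than that for the difluoromethyl member, 8.0 kcal/mol.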